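The first thought on seeing the structures `C[C:9](C)=[S+:1][O-:5].CC(=O)c1ccc([C:4]#[CH:3])cc1>>CC(=O)c1ccc([C:4]2=[CH:3][C:9](C)(C)[S:1][O:5]2)cc1` is of a three-atom unit of carbon, sulfur and oxygen meeting a triple bond. As drawn, from left to right, this step is a 1,3-dipolar cycloaddition of a sulfine (a thiocarbonyl oxide) to an alkyne. Partner A is `C[C:9](C)=[S+:1][O-:5]`, which bears S1, O5 and C9, and partner B is `[CH:3]#[C:4]c1ccc(C(C)=O)cc1`, which bears C3 and C4. As drawn, partner A has C9 joined to two methyl groups and double-bonded to S1, and S1 is joined to O5. S1 bears a formal positive charge and O5 a formal negative charge. In partner B, C3 is the terminal alkyne carbon with its hydrogen, and C4 is attached to an aryl ring that carries an acetyl group in the para position. The two new bonds are C9-C3 and O5-C4. C9-S1 drops to a single bond, and the triple bond C3-C4 becomes a double bond. The product is a five-membered ring that runs from C4 through C3, C9, S1 and O5 back to C4. Both formal charges are gone, the methyl groups remain on C9, and the aryl ring remains on C4.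

Three questions arise from this drawing: how high the barrier is, how long the two forming bonds are at the transition state, and where that point lies on the path. The forecaster reasoned that the two methyl groups would make C9 the nucleophilic end of the dipole. It judged O5 to be the less reactive end. It thought that the acetyl group would draw electron density from the triple bond and make partner B the electrophile. The forecaster expected C9 to attack C3 because negative character would then collect on C4 beside the aryl ring. The forecaster concluded that C9-C3 would therefore be clearly shorter than O5-C4 at the transition state. The forecaster expected the pyramidalising C9 and the forming ring to cost energy, and it thought that the acetyl group and the polarity match would pay back part of that cost. The forecaster pictured both forming bonds as still long and both partners as moderately distorted, and it concluded that the transition state would sit at the centre of the path.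

For the numbers that now come, the level is M06-2X/def2-TZVP//B3LYP-D3(BJ)/def2-SVP in the gas phase and the energies are given in electronic energy, unless something else is named; a barrier is counted from the complex of the two partners. The frontier orbitals open the account, with the HOMO of partner A at -6.4 eV at B3LYP-D3(BJ)/def2-SVP and the LUMO of partner A at -1.8 eV at B3LYP-D3(BJ)/def2-SVP. Beside them stand the HOMO of partner B at -6.8 eV at B3LYP-D3(BJ)/def2-SVP and the LUMO of partner B at -2.1 eV at B3LYP-D3(BJ)/def2-SVP. Across the two possible pairings of a filled with an empty orbital, the gap from the HOMO of partner B to the LUMO of partner A at B3LYP-D3(BJ)/def2-SVP, 5.1 eV, is larger than the gap from the HOMO of partner A to the LUMO of partner B at B3LYP-D3(BJ)/def2-SVP, 4.3 eV. The path joining the complex to the ring comes next. The path has a single stage. The step as a whole has a reaction energy in electronic energy between the minima at the two ends of the path at M06-2X/def2-TZVP//B3LYP-D3(BJ)/def2-SVP in the gas phase that comes to -43.0 kcal/mol. On the way there the system meets a 28.2 kcal/mol barrier in electronic energy above the complex of the two partners at M06-2X/def2-TZVP//B3LYP-D3(BJ)/def2-SVP in the gas phase. The blind forecast of 18.0 kcal/mol for the barrier in electronic energy above the complex of the two partners at M06-2X/def2-TZVP//B3LYP-D3(BJ)/def2-SVP in the gas phase lies 10.2 kcal/mol under the calculated value.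

The geometry of the saddle point begins with the carbon-carbon contact, where the optimised structure has C9-C3 at 2.05 Å at the transition state. The forecast of 2.25 Å for C9-C3 is 0.20 Å longer than the calculated value. The end of the path then holds C9-C3 at 1.51 Å at the product end of the path. The carbon-oxygen contact appears in the saddle point as O5-C4 at 2.51 Å at the transition state. The forecast of 2.50 Å for O5-C4 is 0.01 Å shorter than the calculated value and counts as a hit. Its final value is O5-C4 at 1.36 Å at the product end of the path.

For the progress of each bond, bond orders are Wiberg bond orders in the IAO basis and charges are IAO charges, at B3LYP-D3(BJ)/def2-SVP. The two forming bonds stand at a C9-C3 bond order of 0.43 at the transition state and an O5-C4 bond order of 0.17. The three bonds present in the partners show a C9-S1 bond order of 1.23, a C3-C4 bond order of 2.41 and an S1-O5 bond order of 1.20. Measured from start to finish, C9-C3 has made 42% of its change in bond order, and O5-C4 has made 16% of its change in bond order. On average the two forming bonds stand at 29% of their change in bond order. As for the position of the saddle point on the path, the blind forecast that the transition state would be central does not hold: the transition state is early.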